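Notes to self on the fragmentation of `CO[N+]([O-])(O)C(C)C`, labelled `C[O:9][N+:2]([O-:5])([OH:6])[CH:7](C)C`.

Start with what sits where. N2 is the hub: it carries a formal positive charge and four substituents, namely the methoxy oxygen O9, the negatively charged oxygen O5, the hydroxyl oxygen O6 and the isopropyl carbon C7. C7 is a methine carbon with two methyl groups and one hydrogen. O6 keeps its hydrogen on both sides of the arrow. The products are `C[O:9][N:2]=[O:5]` and `C[CH:7](C)[OH:6]`, so the nitrogen fragment keeps O9 and O5, while O6 and C7 leave as a pair.

Bond bookkeeping from the drawings. C7-N2 breaks. O6-N2 breaks. C7-O6 forms, which makes the alcohol. N2-O5 rises to a double bond as the formal charges on N2 and O5 vanish. The three atoms C7, N2 and O6 make up a three-membered ring at the transition state, and N2-O5 lies outside that ring.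

Open questions for the walk along the path. Where in the stretch of bond change does the transition state lie? Do the two bonds to N2 go one after the other or as a pair? How high is the top?

Conventions, so I do not mix things up later: the bond orders are of Wiberg's kind, in the IAO basis, and unless something else is named, an energy here is an electronic energy at B3LYP-D3(BJ)/def2-SVP in the gas phase, and a barrier is counted from the minimum at the reactant end of the path.

Now the walk, starting at the reactant end. The thing to look at is the triangle C7, N2, O6: the two sides that meet at N2 and the open side between carbon and oxygen. In the calculation, at 25% of the stretch of the path in which the bonds change the electronic energy at B3LYP-D3(BJ)/def2-SVP in the gas phase is 26.2 kcal/mol above the minimum at the reactant end of the path, with C7-O6 at 2.39 Å (bond order 0.04), C7-N2 at 1.77 Å (0.69), O6-N2 at 1.73 Å (0.60).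

Next question: where is the top? According to the computed path, the transition state comes at 55% of the stretch of the path in which the bonds change. The triangle there is worth writing down as well: at 55% of the stretch of the path in which the bonds change the electronic energy at B3LYP-D3(BJ)/def2-SVP in the gas phase is 54.6 kcal/mol above the minimum at the reactant end of the path, with C7-O6 at 2.23 Å (bond order 0.29), C7-N2 at 2.09 Å (0.31), O6-N2 at 2.00 Å (0.39).

On the sequence of the two bonds at nitrogen, along the path C7-N2 and O6-N2 change together. The shape of the profile goes with that question, and the path runs in one stage.

For the height, the path's own level yields a barrier in electronic energy above the minimum at the reactant end of the path at B3LYP-D3(BJ)/def2-SVP in the gas phase that comes to 54.6 kcal/mol. The single point on the same geometries gives a barrier in electronic energy above the minimum at the reactant end of the path at ωB97M-V/def2-TZVP//B3LYP-D3(BJ)/def2-SVP in the gas phase that comes to 58.8 kcal/mol.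

Finally the product end. What to check there is the carbon-oxygen side of the triangle against the two sides to N2, and what is left of the energy: at 97% of the stretch of the path in which the bonds change the electronic energy at B3LYP-D3(BJ)/def2-SVP in the gas phase is 5.8 kcal/mol above the minimum at the reactant end of the path, with C7-O6 at 1.63 Å (bond order 0.88), C7-N2 at 2.41 Å (0.02), O6-N2 at 2.23 Å (0.06).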